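Which groups sit at the reacting atoms of `C[C:6]1(C)[CH:2]=[CH:7][C:1](Oc2ccccc2)=[CH:5][S:8]1`? The saturated ring carbon C6 carries two methyl groups and is bonded to S8 and C2. C1 carries a phenoxy group, attached through its oxygen, and stands between C7 and C5. C2, C7 and C5 each carry one hydrogen. S8 carries no substituent, and its two neighbours are C5 and C6. The ring has six atoms, five carbons and one sulfur.

What is drawn from this molecule? The reaction as drawn is `C[C:6]1(C)[CH:2]=[CH:7][C:1](Oc2ccccc2)=[CH:5][S:8]1>>C[C:6](C)=[CH:2]/[CH:7]=[C:1](/Oc1ccccc1)[CH:5]=[S:8]`.

The step drawn here, read from left to right, is a six-electron ring opening of a 2H-thiopyran, in which the bond from sulfur to the saturated ring carbon breaks, to an open-chain thiocarbonyl compound with a cis middle double bond.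

Which bond is lost? S8-C6 breaks. No bond forms between atoms that were apart, and the ring gives way to a chain that runs from C6 through C2, C7, C1 and C5 to S8.

What becomes of the two carbon-carbon double bonds of the ring? C2-C7 drops to a single bond, and C1-C5 drops to a single bond.

What is new in the product? C6-C2 rises to a double bond, and C6 now bears its two methyl groups at the end of the chain. C7-C1 rises to a double bond, with the phenoxy group on C1. S8-C5 rises to a double bond, and S8 now has C5 as its one neighbour, the sulfur of a thiocarbonyl group.

One level throughout, B3LYP-D3(BJ)/def2-SVP, gas phase, geometries and harmonic frequencies included; in this class one molecule passes through the saddle point; each barrier is taken from the reactant at its lowest located minimum.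

At absolute zero the vibrations still hold energy, the zero-point energy; its change up to the saddle point corrects the electronic barrier.

With zero-point energy the barrier of this step reads 21.3 kcal/mol, in electronic energy 22.9 kcal/mol: they differ by the correction, -1.6 kcal/mol.

Over 53 counted steps of the class: a median correction of -1.4 kcal/mol, -1.5 kcal/mol to -1.2 kcal/mol for four in five; this step's correction lies under that range.

To estimate a further step of this class, take 1.4 kcal/mol off its electronic barrier and expect to be within 0.2 kcal/mol, as for at least four in five counted steps.

The rule's answer for this step is 21.5 kcal/mol, the calculated barrier 21.3 kcal/mol; they part by 0.2 kcal/mol: inside the margin; the margin is the greater distance from the median to an end of the range, so a step past the end nearer the median may still fall inside it. B3LYP-D3(BJ)/def2-SVP puts this step's electronic barrier too low: on the same geometries ωB97M-V/def2-TZVP gives 31.2 kcal/mol.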